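Take the structures as drawn: `c1ccc(C[C:4](=[O:7])[N-:2][N+:6]#[C:5]c2ccccc2)cc1>>c1ccc(C[c:4]2[o:7][c:5](-c3ccccc3)[n:6][n:2]2)cc1`. C5 carries a phenyl group and is triple-bonded to N6, which bears a formal positive charge. N2, next to N6, bears a formal negative charge and links it to the carbonyl carbon C4. C4 carries the benzyl group and the carbonyl oxygen O7. The step drawn here, read from left to right, is a ring closure of an N-acyl nitrile imine to a 1,3,4-oxadiazole. The product holds a five-membered ring. C5-O7 is the new bond, the one bond drawn as forming. C4-O7 drops to a single bond, C5-N6 drops to a double bond, and N2-C4 rises to a double bond.

What has to be known before anyone quotes a barrier for this step? Which kind of energy is meant, and from which zero is it counted? A convention has to be fixed: the level is ωB97M-V/def2-TZVP//B3LYP-D3(BJ)/def2-SVP in the gas phase and the energies are given in electronic energy, unless something else is named; a barrier is counted from the reactant at its lowest located minimum. With that in place, the calculation finds a 4.8 kcal/mol barrier in electronic energy above the reactant at its lowest located minimum at ωB97M-V/def2-TZVP//B3LYP-D3(BJ)/def2-SVP in the gas phase.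

What becomes of that figure once zero-point energy enters? The same saddle point stands at a 4.4 kcal/mol barrier in electronic energy with zero-point energy above the reactant at its lowest located minimum at ωB97M-V/def2-TZVP//B3LYP-D3(BJ)/def2-SVP in the gas phase. And as an enthalpy? The step then has a 3.8 kcal/mol barrier in enthalpy above the reactant at its lowest located minimum at ωB97M-V/def2-TZVP//B3LYP-D3(BJ)/def2-SVP in the gas phase. What about free energy? Here the step has a 5.7 kcal/mol barrier in free energy (harmonic, 1 atm) above the reactant at its lowest located minimum at ωB97M-V/def2-TZVP//B3LYP-D3(BJ)/def2-SVP in the gas phase. What does that move amount to with the functional used for the geometry? There, going from electronic energy to free energy (harmonic, 1 atm) at B3LYP-D3(BJ)/def2-SVP in the gas phase moves the barrier, counted from the reactant at its lowest located minimum, by 0.8 kcal/mol, which counts as about the same. How much hangs on the low modes? Their other treatment brings a 5.2 kcal/mol barrier in free energy (low modes after Grimme, 1 atm) above the reactant at its lowest located minimum at ωB97M-V/def2-TZVP//B3LYP-D3(BJ)/def2-SVP in the gas phase.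

One choice in a free energy is still open. For a dissolved species, the standard state is the reference concentration at which its free energy is quoted. Does that reference matter for this reactant? With harmonic modes, the step has a 5.7 kcal/mol barrier in free energy (harmonic, 1 M) above the reactant at its lowest located minimum at ωB97M-V/def2-TZVP//B3LYP-D3(BJ)/def2-SVP in the gas phase. With the other low-mode treatment, it has a 5.2 kcal/mol barrier in free energy (low modes after Grimme, 1 M) above the reactant at its lowest located minimum at ωB97M-V/def2-TZVP//B3LYP-D3(BJ)/def2-SVP in the gas phase.

From where does the count start? The minimum at the reactant end of the path is a starting point of its own. Counted from there, the step has a 4.8 kcal/mol barrier in electronic energy above the minimum at the reactant end of the path at ωB97M-V/def2-TZVP//B3LYP-D3(BJ)/def2-SVP in the gas phase.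

Where does the step lead? The path shows a reaction energy of -41.3 kcal/mol in electronic energy between the minima at the two ends of the path at ωB97M-V/def2-TZVP//B3LYP-D3(BJ)/def2-SVP in the gas phase. It also carries a reaction energy of -32.2 kcal/mol in electronic energy between the minima at the two ends of the path at B3LYP-D3(BJ)/def2-SVP in the gas phase.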